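`CC(=O)Oc1ccc([C:9]#[N+:6][S-:4])cc1.Cl[C:1]#[CH:8]`

I start with the drawing. C9 carries a benzene ring, and the ester group stands on the opposite ring position. C9 is triply bonded to N6, and N6 is bonded to S4. N6 bears a positive formal charge, S4 a negative one. The partner is short: C1 bears the chlorine, C8 bears the hydrogen, and a triple bond joins them.

I write the step down: `CC(=O)Oc1ccc([C:9]#[N+:6][S-:4])cc1.Cl[C:1]#[CH:8]>>CC(=O)Oc1ccc(-[c:9]2[n:6][s:4][c:1](Cl)[cH:8]2)cc1`.

As drawn, from left to right, this step is a 1,3-dipolar cycloaddition of a nitrile sulfide to an alkyne.

Two bonds form: C9-C8 and S4-C1. The product holds a five-membered ring. In `CC(=O)Oc1ccc(-[c:9]2[cH:8][c:1](Cl)[s:4][n:6]2)cc1`, C1 keeps the chlorine and C8 keeps the hydrogen. That settles the connectivity, and I move on to the energy.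

The saddle point and the minima on both sides were optimised at B3LYP-D3(BJ)/def2-SVP. I keep those geometries. The levels M06-2X/def2-TZVP and PBE0-D3(BJ)/def2-SVP are single points on them. Two questions are open. What does each of these two levels do to the barrier? How high is the barrier at each level?

I fix the convention now: unless something else is named, an energy here is an electronic energy at B3LYP-D3(BJ)/def2-SVP in the gas phase, and a barrier is counted from the separated molecules.

I take the shifts ahead of the barriers.

Set against B3LYP-D3(BJ)/def2-SVP, M06-2X/def2-TZVP//B3LYP-D3(BJ)/def2-SVP raises the barrier, counted from the separated molecules, by 5.5 kcal/mol, both in electronic energy in the gas phase.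

I turn to the other single point.

Set against B3LYP-D3(BJ)/def2-SVP, PBE0-D3(BJ)/def2-SVP//B3LYP-D3(BJ)/def2-SVP moves the barrier, counted from the separated molecules, by 0.4 kcal/mol, which counts as about the same, both in electronic energy in the gas phase.

Now I write the barriers themselves, in that same order, with the geometry's own level at the head.

With the saddle point and the minima on both sides kept as optimised at B3LYP-D3(BJ)/def2-SVP, the barrier in electronic energy above the separated molecules in the gas phase comes to 8.5 kcal/mol at B3LYP-D3(BJ)/def2-SVP, 14.1 kcal/mol at M06-2X/def2-TZVP and 8.2 kcal/mol at PBE0-D3(BJ)/def2-SVP.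

One question remains: what does the whole step release, from `CC(=O)Oc1ccc(C#[N+][S-])cc1` and `C#CCl` to the ring? I keep the same order of levels. I begin with a reaction energy in electronic energy between the separate, relaxed molecules of the two sides at B3LYP-D3(BJ)/def2-SVP in the gas phase that comes to -84.1 kcal/mol. Next comes a reaction energy in electronic energy between the separate, relaxed molecules of the two sides at M06-2X/def2-TZVP//B3LYP-D3(BJ)/def2-SVP in the gas phase that comes to -83.5 kcal/mol. I close with a reaction energy in electronic energy between the separate, relaxed molecules of the two sides at PBE0-D3(BJ)/def2-SVP//B3LYP-D3(BJ)/def2-SVP in the gas phase that comes to -94.1 kcal/mol.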